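`C[C:9]1=[CH:10][CH2:6][CH:7]=[C:1](Cc2ccccc2)[CH2:5]1`

Let me start with the ring. It has six carbons. C5 is a methylene carbon, and it stands between C1, which bears the benzyl group, and C9, which bears the methyl group. C6 is the other methylene carbon, across the ring from C5, and its neighbours C7 and C10 each carry one hydrogen. Both groups flank C5. I write the step down: `C[C:9]1=[CH:10][CH2:6][CH:7]=[C:1](Cc2ccccc2)[CH2:5]1>>C[c:9]1[cH:10][cH:6][cH:7][c:1](Cc2ccccc2)[cH:5]1.[H][H]`. The step drawn here, read from left to right, is a loss of dihydrogen from a cyclohexa-1,4-diene to an arene.

I count the changes. C5-H5 breaks. H6-C6 breaks. H6-H5 forms. So two bonds break and one forms, and the ring ends as an arene that still carries both groups.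

Now the setting. The saddle point and the minima on both sides were optimised at B3LYP-D3(BJ)/def2-SVP. Every other level is a single point on those geometries. What do I need to know? How high is the barrier? On which side of zero does the reaction energy lie? How far do both numbers differ from level to level? I take the geometry's own level as my start. The level is B3LYP-D3(BJ)/def2-SVP in the gas phase and the energies are given in electronic energy, unless something else is named; a barrier is counted from the reactant at its lowest located minimum. There the calculation has a barrier in electronic energy above the reactant at its lowest located minimum at B3LYP-D3(BJ)/def2-SVP in the gas phase that comes to 47.2 kcal/mol. Beside it stands a 1.2 kcal/mol reaction energy in electronic energy between the separate, relaxed molecules of the two sides at B3LYP-D3(BJ)/def2-SVP in the gas phase.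

I keep the functional and swap the basis set. Now I have a barrier in electronic energy above the reactant at its lowest located minimum at B3LYP-D3(BJ)/def2-TZVP//B3LYP-D3(BJ)/def2-SVP in the gas phase that comes to 47.7 kcal/mol. With it comes a -0.8 kcal/mol reaction energy in electronic energy between the separate, relaxed molecules of the two sides at B3LYP-D3(BJ)/def2-TZVP//B3LYP-D3(BJ)/def2-SVP in the gas phase. Going from B3LYP-D3(BJ)/def2-SVP to B3LYP-D3(BJ)/def2-TZVP//B3LYP-D3(BJ)/def2-SVP, in electronic energy in the gas phase, moves the barrier, counted from the reactant at its lowest located minimum, by 0.6 kcal/mol, which counts as about the same.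

Back to the basis set of the geometry, with another functional. I write down a barrier in electronic energy above the reactant at its lowest located minimum at PBE0-D3(BJ)/def2-SVP//B3LYP-D3(BJ)/def2-SVP in the gas phase that comes to 47.3 kcal/mol. Its partner is a 5.8 kcal/mol reaction energy in electronic energy between the separate, relaxed molecules of the two sides at PBE0-D3(BJ)/def2-SVP//B3LYP-D3(BJ)/def2-SVP in the gas phase. Going from B3LYP-D3(BJ)/def2-SVP to PBE0-D3(BJ)/def2-SVP//B3LYP-D3(BJ)/def2-SVP, in electronic energy in the gas phase, moves the barrier, counted from the reactant at its lowest located minimum, by 0.1 kcal/mol, which counts as about the same.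

Same basis set, yet another functional. Here I get a barrier in electronic energy above the reactant at its lowest located minimum at ωB97X-D/def2-SVP//B3LYP-D3(BJ)/def2-SVP in the gas phase that comes to 52.1 kcal/mol. Next to that I note a 5.7 kcal/mol reaction energy in electronic energy between the separate, relaxed molecules of the two sides at ωB97X-D/def2-SVP//B3LYP-D3(BJ)/def2-SVP in the gas phase. Going from B3LYP-D3(BJ)/def2-SVP to ωB97X-D/def2-SVP//B3LYP-D3(BJ)/def2-SVP, in electronic energy in the gas phase, raises the barrier, counted from the reactant at its lowest located minimum, by 5.0 kcal/mol.

Now a level that differs from the geometry's own in functional and in basis set. The calculation returns a barrier in electronic energy above the reactant at its lowest located minimum at M06-2X/6-311+G(d,p)//B3LYP-D3(BJ)/def2-SVP in the gas phase that comes to 51.8 kcal/mol. I pair it with a 3.1 kcal/mol reaction energy in electronic energy between the separate, relaxed molecules of the two sides at M06-2X/6-311+G(d,p)//B3LYP-D3(BJ)/def2-SVP in the gas phase. Going from B3LYP-D3(BJ)/def2-SVP to M06-2X/6-311+G(d,p)//B3LYP-D3(BJ)/def2-SVP, in electronic energy in the gas phase, raises the barrier, counted from the reactant at its lowest located minimum, by 4.6 kcal/mol.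

One level remains, and it also differs in both. I write down a barrier in electronic energy above the reactant at its lowest located minimum at ωB97M-V/def2-TZVP//B3LYP-D3(BJ)/def2-SVP in the gas phase that comes to 51.0 kcal/mol. Beside it goes a 3.8 kcal/mol reaction energy in electronic energy between the separate, relaxed molecules of the two sides at ωB97M-V/def2-TZVP//B3LYP-D3(BJ)/def2-SVP in the gas phase. Going from B3LYP-D3(BJ)/def2-SVP to ωB97M-V/def2-TZVP//B3LYP-D3(BJ)/def2-SVP, in electronic energy in the gas phase, raises the barrier, counted from the reactant at its lowest located minimum, by 3.8 kcal/mol.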